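At the reactant end of the path, before any bond has started to change, two separate molecules are present, and the whole step is `COC(=O)[N-:4]/[N+:5](C)=[N:7]/C.N#C[C:2](C#N)=[CH2:3]>>COC(=O)[N:4]1[N:5](C)[N:7](C)[C:2](C#N)(C#N)[CH2:3]1`. As drawn, from left to right, this step is a 1,3-dipolar cycloaddition of an azimine to an alkene.

The azimine is `C/[N:7]=[N+:5](\C)[N-:4]C(=O)OC`, a chain of three nitrogens in which N5 stands between N4 and N7. N4 carries a formal negative charge and a methoxycarbonyl group, bound through its carbonyl carbon. N5 carries a formal positive charge and a methyl group, and it is drawn with a double bond to N7. N7 carries a second methyl group and no formal charge. The alkene is `[CH2:3]=[C:2](C#N)C#N`, and its double bond joins C2 and C3. C2 bears two cyano groups and no hydrogen. C3 is a methylene end, with two hydrogens and no other substituent.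

Two bonds form in this step, and each joins an end of the nitrogen chain to one carbon of the alkene. N7-C2 forms between a methyl-bearing nitrogen and the carbon that carries both cyano groups. N4-C3 forms between the nitrogen that carries the methoxycarbonyl group and the methylene end. N7-N5 drops to a single bond, and C2-C3 drops to a single bond. Neither of these two links is lost: N5 stays bound to N7, and C2 stays bound to C3. No atom or group leaves, and every substituent stays on the atom that carried it in the reactants.

The product is `COC(=O)[N:4]1[CH2:3][C:2](C#N)(C#N)[N:7](C)[N:5]1C`, a saturated five-membered ring of three nitrogens and two carbons. Taken in ring order, its atoms are N4, N5, N7, C2 and C3, and C3 closes back onto N4. The formal charges on N4 and N5 are gone, and the product as drawn is neutral at every atom. N4 keeps its methoxycarbonyl group, while N5 and N7 are neighbouring ring nitrogens with one methyl group each. C2 is now a quaternary carbon, bound to N7, to C3 and to its two cyano groups. C3 remains a methylene carbon, now bound to N4 and C2.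

At B3LYP-D3(BJ)/def2-SVP in the gas phase: electronic energies, counted from the complex of the two partners; a bond's progress is the share made of its change in Wiberg bond order between the path's two ends. 2.8 kcal/mol up to the saddle point, -19.9 kcal/mol from end to end of the path. The saddle point in numbers: N7-C2 2.62 Å (bond order 0.12) and N4-C3 1.93 Å (bond order 0.47). The 45 steps of its class, computed alike, have a median of 39% for how far the two forming bonds have come at the saddle point, and eight of ten lie between 35% and 41%; here it is 26% on the mean: this step lies under the lower end of that span. These steps split at their median reaction energy, -26.9 kcal/mol: the more downhill half has its saddle points at a median of 38%, the other half at 40%: in this class the bonds have come less far at the saddle points of the more downhill steps; this step is of the less downhill half. Its class beside two others computed alike, in the order of their median reaction energies; each gives that median and the median of how far the bonds have come at the saddle points: 78 steps of the kind a Diels-Alder reaction with an alkyne as the dienophile: -54.9 kcal/mol, 29%; this step's own class, 45 steps: -26.9 kcal/mol, 39%; 42 steps of the kind a Chugaev elimination: +2.6 kcal/mol, 45%. Eight of ten or more of the steps of this step's class keep within 4 points of its median; allow for as much on a next step of the class; less far the more downhill that next step is.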